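`C[CH:1]([CH:6]=O)[CH3:2]`

A formyl group and two methyl groups sit on C1 in the reaction as drawn, `C[CH:1]([CH:6]=O)[CH3:2]>>C[CH:1]=[CH2:2].O=[CH2:6]`. The steps of one class all share one pattern of changing bonds between the same elements; in this step a carbon-hydrogen bond forms, a carbon-carbon bond breaks, a carbon-hydrogen bond breaks and a carbon-carbon single bond becomes a double bond; the members are steps that start from one molecule, taken from two public data sets and computed anew. For the class it counts which bonds change and which of them share an atom, nothing else in the molecule; no member has more than 10 non-hydrogen atoms. The reactant is isobutyraldehyde, one molecule, with C1 as its branching carbon. One of the two methyl carbons is C2, and H2 is one of its three hydrogens; the other methyl group carries no label. C1 also bears one hydrogen of its own. The formyl carbon C6 is bonded to C1, to the aldehyde oxygen through a double bond, and to one hydrogen. The reacting atoms are C1, C2, C6 and H2, and at the saddle point they form a ring of four atoms. Two bonds break in this one step, C2-H2 and C1-C6, and one new bond forms, C6-H2. C2-C1 rises to a double bond. One molecule gives two. One product, `[CH2:2]=[CH:1]C`, is propene, and new in it is the double bond C2-C1, with C2 now a methylene end bearing two hydrogens. The other, `[CH2:6]=O`, is formaldehyde, and its carbon C6 now bears the former H2 beside its original hydrogen and the oxygen. The geometries come from B3LYP-D3(BJ)/def2-SVP; the barriers, electronic energies in the gas phase, count from the minimum at the reactant end of the path. 79.4 kcal/mol at B3LYP/def2-SVP, 79.5 kcal/mol at B3LYP-D3(BJ)/def2-SVP: this step's barrier moves by +0.1 kcal/mol between the two. Over 309 steps of the class, computed alike, that change has a median of -0.2 kcal/mol; its middle eight tenths run from -0.6 kcal/mol to +0.3 kcal/mol: this step lies inside that span. A small median move, -0.2 kcal/mol: the allowance is what to mind; the barrier at B3LYP-D3(BJ)/def2-SVP of a next step computed alike is estimated by its barrier at B3LYP/def2-SVP with the class's median added, give or take 0.5 kcal/mol: eight of ten or more of the counted steps lay inside. This step itself: 79.4 kcal/mol at B3LYP/def2-SVP against 79.5 kcal/mol at B3LYP-D3(BJ)/def2-SVP, 0.1 kcal/mol apart; with the median added 79.2 kcal/mol, 0.3 kcal/mol apart: within the allowance; for this one step adding the median widens the miss. The 309 steps counted include this step.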